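`NC(O)[C:5](=[C:4]=[CH2:8])[C:9](=O)O`

Question: how high is the barrier, and what does the transition state look like, when the carboxyl carbon C9 of `NC(O)[C:5](=[C:4]=[CH2:8])[C:9](=O)O` moves along the allene to give `NC(O)[C:5]#[C:4][CH2:8][C:9](=O)O`?

The forecaster thought at once of a shift of a carbon group across a three-carbon unsaturated unit. As drawn, the C9-C5 bond breaks and a new bond C8-C9 forms. C5 keeps its carbon bearing the amino and hydroxyl groups, and the cumulated double bonds of the reactant become a triple bond and a single bond in the product. The reacting atoms C5, C4, C8 and C9 make up a ring of four atoms at the transition state.

The forecaster reasoned that a thermal shift of this kind should be orbitally unfavourable. It reasoned that no lone pair of a heteroatom stands ready to open another route. The forecaster pictured C9 bridging C5 and C8 through two weak partial bonds, and it expected that the perpendicular pi systems of the allene would have to twist on the way to the alkyne. In the forecaster's view the carboxyl group would be a poor migrating group, and the substituent on C5 was thought to be too remote to help. From all this the forecaster concluded that the barrier should be high, of the kind it associated with forbidden carbon shifts.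

On the energy balance the forecaster argued that the conjugation lost and the alkyne won should roughly cancel. A transition state between two ends of like energy would then be central, the forecaster inferred. It expected the two partial bonds to be of like length, with the breaking one somewhat the shorter of the two.

Now the calculation, beginning with geometry. The saddle point shows 2.00 Å for C8-C9 and 1.87 Å for C9-C5 at the transition state, and it has a single imaginary frequency of 688i cm-1. For reference, the calculation gives a C9-C5 distance of 1.48 Å at the reactant end of the path and a C8-C9 distance of 1.53 Å at the product end of the path. As to electron counting, the bond orders are of Wiberg's kind, in the IAO basis and the charges are IAO charges, at B3LYP-D3(BJ)/def2-SVP. The calculation gives a C8-C9 bond order of 0.41 at the transition state and a C9-C5 bond order of 0.41. Over both bonds, on average the two forming and breaking bonds stand at 51% of their change in bond order. Along the path the bonds change in one stage.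

The energies need a convention: what follows is electronic energy at ωB97M-V/def2-TZVP on geometries from B3LYP-D3(BJ)/def2-SVP in the gas phase wherever nothing else is named, with each barrier counted from the minimum at the reactant end of the path. The calculation gives an 84.7 kcal/mol barrier in electronic energy above the minimum at the reactant end of the path at ωB97M-V/def2-TZVP//B3LYP-D3(BJ)/def2-SVP in the gas phase. The two minima are separated by a reaction energy of 8.8 kcal/mol in electronic energy between the minima at the two ends of the path at ωB97M-V/def2-TZVP//B3LYP-D3(BJ)/def2-SVP in the gas phase. At this level the reaction is more uphill than the roughly even balance that the forecaster expected.

The verdicts go item by item. On the position of the transition state: the blind forecast that the transition state would be central holds: this is a central transition state. On the forming bond: the blind forecast of 2.10 Å for C8-C9 at the transition state came out 0.10 Å too long, which counts as a hit. On the breaking bond: the forecast of 2.00 Å for C9-C5 came out 0.13 Å too long, which counts as a hit. On the barrier: the blind forecast of 55.0 kcal/mol for the barrier in electronic energy above the minimum at the reactant end of the path at ωB97M-V/def2-TZVP//B3LYP-D3(BJ)/def2-SVP in the gas phase came out 29.7 kcal/mol too low.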